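How high is the barrier for this gold step? Before any figure, look at the drawing.

`[Au+:2]<-1(<-[P:1](c2ccccc2)(c2ccccc2)c2ccccc2)<-[C:5](c2cccc(-c3ccc([nH]3)C(=O)NC3CCC3)c2[NH2:4])#[C:3]1C>>[Au:2]([C:5]1=[C:3]([NH2+:4]c2c(-c3[nH]c(cc3)C(=O)NC3CCC3)cccc12)C)<-[P:1](c1ccccc1)(c1ccccc1)c1ccccc1`

Both energies and geometries were obtained with a neural network potential named OrbMol v2. An arrow in the drawing shows a ligand atom that lends electrons to the metal, and neighbouring carbons with arrows are held side-on as one unit. At the start Au2 holds triphenylphosphine. The alkyne C5-C3 carries a methyl group on C3 and a benzene ring on C5. The ring carbon beside the one holding C5 bears the amine N4, and the carbon beyond that amine bears a pyrrole, whose other side has an amide ending in a cyclobutyl group.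

What happens here is the closure of a five-membered ring by a neighbouring heteroatom on a gold-bound alkyne. In the drawing C3-N4 forms, and Au2-C3 breaks. The new ring at the end holds C5, C3, N4 and two benzene carbons: an indole frame with two hydrogens on N4, the methyl group on C3 and Au2 on C5.

The drawing leaves some questions open. How far apart do C3 and N4 stand at the saddle point? How far has Au2 moved from C3 by then? Does Au2 stay on C5? Does the alkyne stretch on the way? Does the phosphine stay in place?

C3-N4 passes from 2.31 Å at the saddle point to 1.51 Å at the end. At the start Au2-C3 is 2.28 Å, at the transition state 2.72 Å, at the end 3.06 Å. Au2-C5 goes from 2.26 Å through 2.11 Å in the transition state to 2.07 Å. C5-C3 passes from 1.23 Å at the start to 1.26 Å at the saddle point and to 1.33 Å at the end. The angle Au2-C5-C3 reads 105° at the saddle, against 75° at the start and 127° at the end. Au2-P1 is 2.30 Å at the saddle, against 2.31 Å at the start and 2.32 Å at the end. The angle P1-Au2-C5 runs from 175° at the transition state to 178° at the end.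

Now the energies. OrbMol v2 approximates ωB97M-V/def2-TZVPD; a small network trained at this level on like steps corrected its electronic energies. Zero-point energy is left out of the electronic energies. The measure is gas-phase electronic energy, from the first minimum, where nothing else is named. Your answer is an activation barrier of 11.9 kcal/mol in electronic energy. A single starting conformer underlies the barrier. Beside it stands 13.0 kcal/mol as the free energy of activation at 298 K and one atmosphere (low modes treated after Grimme). Thermal terms were taken from the uncorrected potential. The end lies 11.1 kcal/mol below the start in electronic energy, and in free energy at 298 K the end lies at -6.1 kcal/mol against the start. Its counterpart is a return barrier of 23.0 kcal/mol in electronic energy. The complex is a cation with one charge, treated without a counterion. The remaining steps of the cycle were not calculated.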